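In `CC(C)(Cl)[CH:8]=[O+:7][BH3-:1]>>CC(C)(Cl)[CH2:8][O:7][BH2:1]`, the carbonyl carbon C8 bears one hydrogen and a neighbouring carbon that carries a chlorine atom and two methyl groups. The other end of the carbon-oxygen double bond, O7, bears B1 and is drawn with a positive formal charge. B1 carries three hydrogens, H1 among them, and a negative formal charge. The reactant is an aldehyde with borane bound to its carbonyl oxygen, a single molecule in which H1 stands two bonds from O7 and three bonds from C8. One hydrogen shifts from boron to carbon within this molecule: H1-C8 forms and B1-H1 breaks in the same step. C8-O7 drops to a single bond in that step. The product carries neither formal charge: C8 now bears two hydrogens, and O7 links C8 to B1, which keeps two hydrogens.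

We have computed 44 reactions of this reaction's class ourselves and counted them into a card (a summary in numbers, counted over reactions of one class); as drawn, each of them is a hydride shift from boron to carbon in the Lewis adduct of a borane and a carbonyl compound; these reactions all start from the adduct of formaldehyde, an aldehyde whose formyl group stands on a saturated carbon, methyl glyoxylate, or a ketone, and borane or dimethylborane, and have their barrier counted from that adduct, not from the free reactants. At ωB97M-V/def2-TZVP//B3LYP-D3(BJ)/def2-SVP in the gas phase, all energies are electronic; a barrier counts from the minimum at the reactant end of the path. The card's barriers have a median of 13.2 kcal/mol; eight of ten lie between 11.0 kcal/mol and 14.8 kcal/mol. On its own members, one left out at a time, the card's estimate errs by 1.1 kcal/mol on the mean and stays within two kcal/mol for 82% of them. Left out in its turn, this reaction is given 13.2 kcal/mol. 12.7 kcal/mol is the barrier from this reaction's own calculation. This barrier lies inside the span in which eight of ten of the card's barriers lie. By 0.5 kcal/mol the estimate is too high: a miss smaller than the card's mean error, 1.1 kcal/mol. At the saddle point, H1-C8: between 1.95 Å and 2.12 Å in eight of ten of the card's reactions, 2.06 Å by the card's estimate, 2.11 Å in the calculation; B1-H1: between 1.24 Å and 1.26 Å in eight of ten of the card's reactions, 1.24 Å by the card's estimate, 1.24 Å in the calculation.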